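`C/[N:4]=[C:2](\C(F)(F)F)[N:7]=[N+:5]=[N-:6]`

What changes in the ring closure of these azides when the group on C2 is trifluoromethyl in one molecule and 4-methoxyphenyl in the other?

Let us go slowly and begin with what the drawings show. The trifluoromethyl member is `C/[N:4]=[C:2](/[N:7]=[N+:5]=[N-:6])C(F)(F)F`, and the 4-methoxyphenyl member is `C/[N:4]=[C:2](/[N:7]=[N+:5]=[N-:6])c1ccc(OC)cc1`. In both, a methyl group sits on N4, N4 is double-bonded to C2, and C2 also carries the azide chain N7, N5, N6. The one new bond is N4-N6, which joins the methyl-bearing nitrogen to the terminal nitrogen of the azide chain. The products are `C[n:4]1[n:6][n:5][n:7][c:2]1C(F)(F)F` and `COc1ccc(-[c:2]2[n:7][n:5][n:6][n:4]2C)cc1`, each with a five-membered ring of four nitrogens and one carbon. The varied group stands on neither end of the new bond, but on C2, right next to N4.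

Before any number, consider what a forecaster made of these drawings. The forecaster reasoned that the closure would hang on the lone pair of N4 swinging onto N6. It expected the 4-methoxyphenyl group to push density through C2 and onward to N4. The trifluoromethyl group should pull density from C2 and from N4, and that should deaden the lone pair. The forecaster concluded that the 4-methoxyphenyl member would have the lower barrier, and it guessed the size of the gap.

The level is ωB97M-V/def2-TZVP//B3LYP-D3(BJ)/def2-SVP in the gas phase and the energies are given in electronic energy, unless something else is named; a barrier is counted from the reactant at its lowest located minimum. On the ordering of the two barriers, the blind forecast that the 4-methoxyphenyl member would have the lower barrier holds: the barrier in electronic energy above the reactant at its lowest located minimum at ωB97M-V/def2-TZVP//B3LYP-D3(BJ)/def2-SVP in the gas phase for the 4-methoxyphenyl member, 13.7 kcal/mol, is lower than that for the trifluoromethyl member, 14.8 kcal/mol. The blind forecast of 3.0 kcal/mol for the gap by which the 4-methoxyphenyl member would lie below the other, both barriers taken in electronic energy above the reactant at its lowest located minimum at ωB97M-V/def2-TZVP//B3LYP-D3(BJ)/def2-SVP in the gas phase, came out 1.9 kcal/mol too large, which counts as a hit. Set side by side, the barrier in electronic energy above the reactant at its lowest located minimum at ωB97M-V/def2-TZVP//B3LYP-D3(BJ)/def2-SVP in the gas phase of the trifluoromethyl member lies 1.1 kcal/mol above that of the 4-methoxyphenyl member.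

Now turn to the two transition states. Charges are IAO charges and bond orders are Wiberg bond orders in the IAO basis, at B3LYP-D3(BJ)/def2-SVP. The transition state is early in both members.

The varied group stands next to N4, so the next atom to ask about is N4. At this end of the new bond, the charge on N4 at the transition state of the 4-methoxyphenyl member, -0.26 e, is more negative than that at the transition state of the trifluoromethyl member, -0.23 e. At the other end, the charge on N6 at the transition state of the trifluoromethyl member, -0.05 e, is more positive than that at the transition state of the 4-methoxyphenyl member, -0.09 e.

Then there is the question of where the step ends, once each ring is closed. For the two products, the reaction energy in electronic energy between the separate, relaxed molecules of the two sides at ωB97M-V/def2-TZVP//B3LYP-D3(BJ)/def2-SVP in the gas phase for the trifluoromethyl member, -21.9 kcal/mol, is higher than that for the 4-methoxyphenyl member, -23.7 kcal/mol.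

You can also look at the barriers from the method that supplied the geometries. With that method, the barrier in electronic energy above the reactant at its lowest located minimum at B3LYP-D3(BJ)/def2-SVP in the gas phase for the trifluoromethyl member, 14.6 kcal/mol, is higher than that for the 4-methoxyphenyl member, 12.8 kcal/mol.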